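`C[C:2](C)([S@+:7]([CH2-:9])[C:1](F)(F)F)[CH3:4]>>F[C:1](F)(F)[S:7][CH3:9].C[C:2](C)=[CH2:4]`

`C[C:2](C)([S@@+:7](c1ccc(C#N)cc1)[CH2-:9])[CH3:4]>>N#Cc1ccc([S:7][CH3:9])cc1.C[C:2](C)=[CH2:4]`

The two reactions drawn here belong to one class: read from left to right, each is an alpha',beta elimination of a free sulfonium ylide over five centres, the ylide carbon taking the beta hydrogen, giving an alkene and a sulfide.

The two structures differ in one group, the one on S7: a trifluoromethyl group, bonded through C1, in the trifluoromethyl member, and a 4-cyanophenyl group, bonded through the ring carbon opposite the cyano group, in the 4-cyanophenyl member. Each reactant is a sulfonium ylide in which S7 carries a formal positive charge and three carbon substituents: the varied group, a tert-butyl group bonded through C2, and the methylene carbon C9, which carries the formal negative charge. C4 is one of the three methyl carbons of the tert-butyl group, and H4 is one of its hydrogens. In both members H4-C9 forms, H4-C4 breaks, C2-S7 breaks, and C4-C2 rises to a double bond. The varied group sits directly on S7, an atom at one end of a breaking bond; it is bonded to none of C2, C4 and C9, and its own bond to S7 stays in the drawn product. Each reaction gives isobutene, built from C2, C4 and the two other methyl groups, and a neutral sulfide in which S7 bears the varied group and a methyl group built on C9: methyl trifluoromethyl sulfide in the trifluoromethyl member, methyl 4-cyanophenyl sulfide in the 4-cyanophenyl member.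

The numbers compared are barriers at B3LYP-D3(BJ)/def2-SVP in the gas phase; both kinds of energy are computed on one set of geometries, optimised at B3LYP-D3(BJ)/def2-SVP, with the harmonic frequencies from there; gaps of 1.0 kcal/mol or less are left uncalled; either member's barrier starts from the reactant at its lowest located minimum; a free energy here means 298.15 K and an ideal gas at 1 atm for every molecule. The barriers in electronic energy are 10.7 kcal/mol for the trifluoromethyl member and 9.5 kcal/mol for the 4-cyanophenyl member; the 4-cyanophenyl member's is the lower by 1.2 kcal/mol. In free energy one finds a barrier of 7.9 kcal/mol for the trifluoromethyl member and of 7.1 kcal/mol for the 4-cyanophenyl member; at 0.8 kcal/mol apart the two are too close to call. With the change of the kind of energy the trifluoromethyl member's barrier moves by -2.8 kcal/mol and the 4-cyanophenyl member's by -2.4 kcal/mol; the gap between the two, counted as the 4-cyanophenyl member's barrier less the trifluoromethyl member's, changes from -1.2 kcal/mol to -0.8 kcal/mol, by 0.4 kcal/mol. Over 40 counted pairs, made of 33 reactions of this class, the sizes of the moves have these medians: 2.1 kcal/mol for a barrier, 0.4 kcal/mol for a gap; for eight of ten gaps the move is 0.8 kcal/mol or less; the order that is called in electronic energy, in 24 pairs, stands in free energy in 21, is turned round in none and is too close to call in 3; this pair is among those counted. Should a further pair of this class come up, the gap in electronic energy stands for the gap in free energy, give or take 0.8 kcal/mol in eight cases of ten; a barrier by itself moves by 2.1 kcal/mol in the median, at least twice as far as a gap (0.4 kcal/mol); these numbers are on the change of the kind of energy alone, not on how true the harmonic treatment is. The gap of this pair moves by 0.4 kcal/mol, which lies within the 0.8 kcal/mol that covers eight cases of ten; and the order that is called in electronic energy cannot be called in free energy.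

How often such an estimate holds was counted on some computed cases of the class; for further cases it may hold less often.

The electronic barriers are better taken from ωB97M-V/def2-TZVP, which on the same geometries gives 20.0 kcal/mol for the trifluoromethyl member and 19.3 kcal/mol for the 4-cyanophenyl member.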